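An isopropyl group and a fused ring flank the turning bond on the five-membered side of both molecules, `O=C(O)c1c[cH:7][c:8]2[n:4]([c:2]([CH:3](C)C)nc2c1)-[c:9]1[c:6]([Cl:5])ccc[cH:1]1`, case A, and `n1[n:16]([CH:19](C)C)[c:12]([c:15]2c1CCNC[CH2:14]2)-[c:11]1[cH:18]cc(c[c:17]1[Cl:13])Cl`, case B, and a benzene ring with a chlorine beside that bond lies on the other side. In each the step is a biaryl-type turn through the plane. What differs at the turning bond is its root: N4-C9 starts from a ring nitrogen, whereas C12-C11 starts from a ring carbon. Coordinates and energies stem from the neural network potential OrbMol v2. The isopropyl group sits on carbon C2 in case A and on nitrogen N16 in case B. The fused ring of case A is a benzene ring carrying a carboxylic acid, while that of case B is a seven-membered ring holding one nitrogen. The aryl ring of case B also carries a second chlorine, para to the turning bond. Each five-membered ring holds a second nitrogen, bonded to C2 in case A and to N16 in case B.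

Case A comes first. Around N4-C9 of case A, C2 bears a branched alkyl carbon, C8 belongs to a fused ring, C6 bears a chlorine and C1 bears a hydrogen. Going through the plane brings C2 of case A past C1 and C8 past C6. Among the atoms that meet, H3 sits on the central carbon of the isopropyl group, H1 on C1, H7 on the ring carbon bonded to C8, and Cl5 on C6. Gas-phase electronic energy is meant, counted from the starting minimum. The path over the top carries a barrier of 33.1 kcal/mol for case A. Each barrier comes from one starting conformer only. The end minus the start of case A comes to 0.2 kcal/mol, and the two count as level. The angle between the two ring planes of case A goes from about 75° at the outset to 14° at the top and to about 75° at the finish. The torsion angle C2-N4-C9-C6 of case A measures -172° at the top. At the top, where C2 of case A meets C1, H3···H1 is down to 1.68 Å. On the edge where C8 of case A faces C6, the closest contact at the top is H7···Cl5 at 2.37 Å. At the outset N4-C9 of case A is 1.42 Å, at the top 1.44 Å, at the finish 1.42 Å. The angle N4-C9-C1 of case A is 120° at the outset, 117° at the top and 120° at the finish. The potential stands in for ωB97M-V in def2-TZVPD.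

Around C12-C11 of case B, C17 bears a chlorine, C18 bears a hydrogen, N16 bears a branched alkyl carbon and C15 belongs to a fused ring. In the flat form of case B N16 lines up with C18, and C15 with C17. In the same way, H19 sits on the central carbon of the isopropyl group, H18 on C18, H14 on the ring carbon bonded to C15, and Cl13 on C17. Here the calculation locates a saddle point 27.3 kcal/mol above the start for case B. The end of case B lies at 0.3 kcal/mol against the start, which counts as level. The twist about C12-C11 of case B is about 75° at the outset, 7° at the top and about 65° at the finish. The torsion angle N16-C12-C11-C17 of case B is 166° at the top. On the edge where N16 of case B faces C18, the closest contact at the top is H19···H18 at 1.77 Å. Where C15 of case B passes C17, H14···Cl13 closes to 2.42 Å at the top. C12-C11 of case B moves from 1.48 Å through 1.49 Å at the top to 1.47 Å. At the top the angle N16-C12-C11 of case B comes to 120°; it is 123° at the outset and 123° at the finish. Each molecule has one located saddle point here, and others may exist. In each drawing that path carries the isopropyl group past the hydrogen-bearing edge of the benzene ring and the fused ring past the chlorine-bearing edge. The barrier of case A is 5.8 kcal/mol higher than that of case B. The root of the turning bond, the seat of the isopropyl group and the fused ring all change between the two drawings. These are different molecules, so a gap in barrier need not come from the axis alone.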